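`C=C[N:4]=[N+:7]=[N-:3].CC(=O)N(C)C[C:2]#[CH:6]>>C=C[n:4]1[n:7][n:3][c:2](CN(C)C(C)=O)[cH:6]1`

`C[N:4]=[N+:7]=[N-:3].CC(=O)N(C)C[C:2]#[CH:6]>>CC(=O)N(C)C[c:2]1[n:3][n:7][n:4](C)[cH:6]1`

As drawn, from left to right, either reaction is a 1,3-dipolar cycloaddition of an azide to an alkyne.

The vinyl member and the methyl member differ at a single place, the group on N4: a vinyl group in the vinyl member, a methyl group in the methyl member. Each azide is a chain of three nitrogens, N4, N7 and N3, with that group on the end atom N4 and no group on N3. The alkyne partner is the same molecule in both. Its triple bond runs between C6, which carries a hydrogen, and C2, which carries a methylene group. That methylene is joined to an amide nitrogen, which also bears a methyl group and an acetyl group. In both members two new bonds form: N4-C6 and N3-C2. No bond breaks. N7 stays joined to N3, C6 stays joined to C2, and both links end up inside the new ring. The changed group sits directly on a reacting atom, N4, which takes on one of the new bonds. Each product is a triazole, a ring of the five atoms N4, N7, N3, C2 and C6. It has the vinyl or methyl group on N4, the amide side chain on C2 and a hydrogen on C6.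

Two barriers that lie 1.0 kcal/mol or less apart count as too close to call; every barrier below is an electronic energy in the gas phase; a barrier means, for both members, the height above the separated molecules; the energies at both levels rest on the geometries optimised at B3LYP-D3(BJ)/def2-SVP.

The vinyl member's barrier stands at 21.6 kcal/mol and the methyl member's at 20.5 kcal/mol at M06-2X/def2-TZVP; between the two lies a gap of 1.1 kcal/mol, the methyl member being the lower.

At ωB97M-V/def2-TZVP the calculation gives 19.0 kcal/mol for the vinyl member and 17.9 kcal/mol for the methyl member; between the two lies a gap of 1.1 kcal/mol, the methyl member being the lower.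

The change from M06-2X/def2-TZVP to ωB97M-V/def2-TZVP moves the vinyl member's barrier by -2.6 kcal/mol and the methyl member's by -2.6 kcal/mol; the gap, the methyl member's barrier less the vinyl member's, stays at -1.1 kcal/mol: unchanged to the tenth.

Across 420 counted pairs of 327 reactions in this class, a gap moves by 0.1 kcal/mol in the median where a barrier moves by 2.6 kcal/mol (sizes alone), and by 0.3 kcal/mol or less in eight pairs of ten; 229 of the pairs have a gap that is called at M06-2X/def2-TZVP: at ωB97M-V/def2-TZVP the order is kept in 217 of these, turned round in none and too close to call in 12; this pair is one of those counted.

Where a further pair of the class comes in, carry the gap over from M06-2X/def2-TZVP to ωB97M-V/def2-TZVP unchanged and allow 0.3 kcal/mol, which covers eight cases of ten; the barriers themselves move at least twice as far: 2.6 kcal/mol in the median against 0.1 kcal/mol; none of these numbers says how accurate either level is.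

For this pair the gap's move is 0.0 kcal/mol: within the 0.3 kcal/mol that covers eight cases of ten; the methyl member has the lower barrier at M06-2X/def2-TZVP and at ωB97M-V/def2-TZVP alike: the order holds.

How often such an estimate holds was counted on some computed cases of the class; for further cases it may hold less often.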